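`C[C@:1](c1ccoc1)([CH2:7][CH:8]=[CH2:3])[CH:4]=[CH2:5]>>C/[C:1](c1ccoc1)=[CH:4]\[CH2:5][CH2:3][CH:8]=[CH2:7]`

`C[C@:1](C(F)(F)C(F)(F)F)([CH2:7][CH:8]=[CH2:3])[CH:4]=[CH2:5]>>C/[C:1](C(F)(F)C(F)(F)F)=[CH:4]\[CH2:5][CH2:3][CH:8]=[CH2:7]`

Taken from left to right as drawn, the one reaction is a Cope rearrangement and so is the other.

Both the 3-furyl member and the pentafluoroethyl member work on the same chain of six labelled carbons, read along the left-hand side as C5, C4, C1, C7, C8, C3. On that left-hand side each member is one molecule built around C1, a carbon with four different groups on it: a methyl, the varied group, a vinyl group made of C4 and C5, and an allyl group joined through C7, with its double bond between C8 and C3. On the right-hand side each member is again one molecule, with a double bond at each end of the six carbons. Between the two sides, the new bond C3-C5 forms and C7-C1 breaks. C1-C4 rises to a double bond and so does C8-C7, while C4-C5 and C3-C8 each drop to a single bond. One group is changed: the 3-furyl member has a five-membered ring with one oxygen in it, and the pentafluoroethyl member has a chain of two carbons carrying five fluorines. On the left-hand side this group sits on C1, an atom of the bond C7-C1 that breaks. On the right-hand side it sits on C1 again, now a carbon of the double bond C1-C4.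

Lower means further towards the negative; at 1.0 kcal/mol or less apart, two reaction energies are too close to call; at neither level is a structure relaxed again: reactants and products stand as optimised at B3LYP-D3(BJ)/def2-SVP; one definition serves both members: right-hand side less left-hand side, taken between the reactant and the product, each at its lowest located minimum; neither the kind of energy nor the medium changes: each number is an electronic reaction energy in the gas phase.

For the reaction energy at B3LYP-D3(BJ)/def2-SVP the calculation returns -6.4 kcal/mol for the 3-furyl member and -4.6 kcal/mol for the pentafluoroethyl member: the 3-furyl member is lower in reaction energy by 1.8 kcal/mol.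

The 3-furyl member's reaction energy at B3LYP-D3(BJ)/def2-TZVP amounts to -6.0 kcal/mol, the pentafluoroethyl member's to -6.2 kcal/mol: too close to call, the difference being 0.2 kcal/mol.

The pentafluoroethyl member's reaction energy less the 3-furyl member's equals the energy of an exchange on paper, in which the pentafluoroethyl member's reaction runs forwards and the 3-furyl member's backwards.

From B3LYP-D3(BJ)/def2-SVP to B3LYP-D3(BJ)/def2-TZVP, +0.4 kcal/mol is the shift of the 3-furyl member's reaction energy and -1.6 kcal/mol that of the pentafluoroethyl member's: the difference goes from +1.8 kcal/mol to -0.2 kcal/mol, a change of 2.0 kcal/mol.

In this class, where 249 pairs of 192 reactions are counted, the median sizes are 0.5 kcal/mol for the shift of a reaction energy and 0.5 kcal/mol for the change of a difference; in eight pairs out of ten the change stays at 0.9 kcal/mol or less; ranking is possible at B3LYP-D3(BJ)/def2-SVP for 184 pairs: at B3LYP-D3(BJ)/def2-TZVP the ranking comes out the same in 166, opposite in none, too close to call in 18; that count includes this pair.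

If the pair is a new one of this class, carry the difference at B3LYP-D3(BJ)/def2-SVP over unchanged; eight times out of ten the difference at B3LYP-D3(BJ)/def2-TZVP lies within 0.9 kcal/mol of that; the ranking is kept in 166 of 184 ranked pairs; in this class one reaction energy alone shifts no more than a difference changes: 0.5 kcal/mol against 0.5 kcal/mol in the median; agreement between the two settings is counted; the accuracy of either level is a separate matter.

The rule, applied to this pair, misses by 2.0 kcal/mol, outside the 0.9 kcal/mol allowed; and a ranking is possible at B3LYP-D3(BJ)/def2-SVP (the 3-furyl member lower) but not at B3LYP-D3(BJ)/def2-TZVP.

How often such an estimate holds was counted on some computed cases of the class; for further cases it may hold less often.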